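`C[S:3][O:9][CH2:7][C:1]#[C:4]c1cccc(C#N)c1`

Let us start at the board with what sits where. S3 carries a methyl group and O9. O9 is bonded to the methylene carbon C7, and C7 is joined to C1. C1 is triply bonded to C4, and C4 carries a benzene ring with a cyano group at the meta position. We write the step out in full: `C[S:3][O:9][CH2:7][C:1]#[C:4]c1cccc(C#N)c1>>C[S@:3](=[O:9])[C:4](c1cccc(C#N)c1)=[C:1]=[CH2:7]`. As drawn, from left to right, this step is a [2,3]-sigmatropic rearrangement of a propargylic sulfenate to an allenyl sulfoxide. The drawing tells us that the C4-S3 bond forms and the C7-O9 bond breaks. C1-C7 rises to a double bond, O9-S3 rises to a double bond, and the triple bond C4-C1 is drawn double on the product side. S3, O9, C7, C1 and C4 make up a ring of five atoms at the transition state.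

What should this cost? The forecaster reasoned that the lone pair on S3 was a good nucleophile toward the alkyne. It argued that the transition state would already gain part of the payoff from the forming sulfur-oxygen double bond. It expected the cost of bending the linear alkyne to work against this. The forecaster also reasoned that a weak sulfur-oxygen single bond would give way to a much stronger one in the sulfoxide. It judged that the allene and aryl terms would roughly cancel. It concluded that the reaction energy should be negative.

Energies are given in electronic energy at ωB97M-V/def2-TZVP//B3LYP-D3(BJ)/def2-SVP in the gas phase, unless something else is named, and a barrier is counted from the reactant at its lowest located minimum. For the saddle point we write down a barrier of 21.4 kcal/mol in electronic energy above the reactant at its lowest located minimum at ωB97M-V/def2-TZVP//B3LYP-D3(BJ)/def2-SVP in the gas phase. The blind forecast of 19.0 kcal/mol for the barrier in electronic energy above the reactant at its lowest located minimum at ωB97M-V/def2-TZVP//B3LYP-D3(BJ)/def2-SVP in the gas phase was 2.4 kcal/mol too low.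

Now we walk through the kinds of energy. Zero-point energy is the vibrational energy that a molecule keeps even in its lowest state. With that term included, we have a barrier of 19.7 kcal/mol in electronic energy with zero-point energy above the reactant at its lowest located minimum at ωB97M-V/def2-TZVP//B3LYP-D3(BJ)/def2-SVP in the gas phase. Enthalpy is the next entry, with a barrier of 19.4 kcal/mol in enthalpy above the reactant at its lowest located minimum at ωB97M-V/def2-TZVP//B3LYP-D3(BJ)/def2-SVP in the gas phase. Going from electronic energy to enthalpy at B3LYP-D3(BJ)/def2-SVP in the gas phase lowers the barrier, counted from the reactant at its lowest located minimum, by 2.0 kcal/mol. For free energy we write a barrier of 21.8 kcal/mol in free energy (harmonic, 1 atm) above the reactant at its lowest located minimum at ωB97M-V/def2-TZVP//B3LYP-D3(BJ)/def2-SVP in the gas phase. Treating the low modes after Grimme, we reach a barrier of 20.7 kcal/mol in free energy (low modes after Grimme, 1 atm) above the reactant at its lowest located minimum at ωB97M-V/def2-TZVP//B3LYP-D3(BJ)/def2-SVP in the gas phase. The standard state comes next, and here we note a barrier of 21.8 kcal/mol in free energy (harmonic, 1 M) above the reactant at its lowest located minimum at ωB97M-V/def2-TZVP//B3LYP-D3(BJ)/def2-SVP in the gas phase and a barrier of 20.7 kcal/mol in free energy (low modes after Grimme, 1 M) above the reactant at its lowest located minimum at ωB97M-V/def2-TZVP//B3LYP-D3(BJ)/def2-SVP in the gas phase.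

Where does the count start? One molecule reacts here. Starting the count at the end of the path itself, we read a barrier of 21.4 kcal/mol in electronic energy above the minimum at the reactant end of the path at ωB97M-V/def2-TZVP//B3LYP-D3(BJ)/def2-SVP in the gas phase.

Where does the step lead? We find a reaction energy in electronic energy between the minima at the two ends of the path at ωB97M-V/def2-TZVP//B3LYP-D3(BJ)/def2-SVP in the gas phase that comes to -1.6 kcal/mol. We also find a reaction energy in electronic energy between the minima at the two ends of the path at B3LYP-D3(BJ)/def2-SVP in the gas phase that comes to 7.6 kcal/mol. The board also has a reaction energy in electronic energy between the separate, relaxed molecules of the two sides at ωB97M-V/def2-TZVP//B3LYP-D3(BJ)/def2-SVP in the gas phase that comes to -3.0 kcal/mol. The blind forecast of -20.0 kcal/mol for the reaction energy in electronic energy between the separate, relaxed molecules of the two sides at ωB97M-V/def2-TZVP//B3LYP-D3(BJ)/def2-SVP in the gas phase was 17.0 kcal/mol too low.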